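`Clc1ccccc1-[n:1]1[n:2][cH:6][n:8][n:9]1>>Clc1ccccc1[N-:1][N+:2]#[CH:6].[N:8]#[N:9]`

`COc1ccc(-[n:1]2[n:2][cH:6][n:8][n:9]2)cc1>>COc1ccc([N-:1][N+:2]#[CH:6])cc1.[N:8]#[N:9]`

Taken from left to right as drawn, each of the two reactions is a loss of dinitrogen from a 2-substituted tetrazole to a nitrile imine.

The same five-membered ring of four nitrogen atoms and one carbon atom stands on the left-hand side of the 2-chlorophenyl member and of the 4-methoxyphenyl member, with an aryl group on one ring nitrogen. The ring atoms run N1, N2, C6, N8, N9, with N9 bonded back to N1, and C6 bears the one hydrogen of the ring. Each right-hand side holds two molecules: dinitrogen, made up of N8 and N9, and a chain in which the aryl group is bonded to N1, N1 to N2 and N2 to C6. In both members C6-N8 and N1-N9 break, so the ring is open at two places. The right-hand side has C6-N2 and N8-N9 drawn as triple bonds, which the left-hand side has as ring bonds; N1 carries a formal negative charge there and N2 a formal positive one. The one changed group is the aryl group: 2-chlorophenyl in one member, 4-methoxyphenyl in the other. On each side it sits on N1, an atom whose bonds change. The chlorine stands on the aryl carbon next to the one bonded to N1, the methoxy group on the aryl carbon opposite that one.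

Gas phase and electronic energy are common to the four reaction energies; the same structures, those optimised at B3LYP-D3(BJ)/def2-SVP, are used at both levels; for both members the reaction energy is taken between the separate, relaxed molecules of the two sides, right-hand side less left-hand side; a difference of 1.0 kcal/mol or less is too close to call; above that, the lower reaction energy is the more negative or less positive one. At B3LYP-D3(BJ)/def2-SVP, 17.5 kcal/mol is computed as the reaction energy of the 2-chlorophenyl member, 22.2 kcal/mol as that of the 4-methoxyphenyl member; the two differ by 4.7 kcal/mol, with the 2-chlorophenyl member the lower. The 2-chlorophenyl member has a reaction energy of 11.2 kcal/mol at B3LYP-D3(BJ)/def2-TZVP, the 4-methoxyphenyl member one of 15.6 kcal/mol; the difference comes to 4.4 kcal/mol, and the lower value belongs to the 2-chlorophenyl member. The 4-methoxyphenyl member's reaction energy less the 2-chlorophenyl member's equals the energy of an exchange on paper, in which the 4-methoxyphenyl member's reaction runs forwards and the 2-chlorophenyl member's backwards. On going from B3LYP-D3(BJ)/def2-SVP to B3LYP-D3(BJ)/def2-TZVP the reaction energy of the 2-chlorophenyl member shifts by -6.3 kcal/mol, the one of the 4-methoxyphenyl member by -6.6 kcal/mol; that takes the difference from +4.7 kcal/mol to +4.4 kcal/mol: a change of 0.3 kcal/mol. For this class the count runs over 46 pairs, which draw on 46 reactions: by size, reaction energies shift by 6.8 kcal/mol in the median and differences change by 0.3 kcal/mol; eight in ten differences change by no more than 0.8 kcal/mol; for the 29 pairs that can be ranked at B3LYP-D3(BJ)/def2-SVP, the ranking at B3LYP-D3(BJ)/def2-TZVP is the same in 24, reversed in none and too close to call in 5; this pair was itself counted for the class. Looking ahead to the next pair of this class, take the difference at B3LYP-D3(BJ)/def2-TZVP to be its value at B3LYP-D3(BJ)/def2-SVP: within 0.8 kcal/mol of that value eight times out of ten; the ranking is kept in 24 of 29 ranked pairs; one reaction energy alone shifts by 6.8 kcal/mol in the median, at least double the 0.3 kcal/mol of a difference; agreement between the two settings is counted; the accuracy of either level is a separate matter. Carried over unchanged, this pair's difference would be off by 0.3 kcal/mol, within the 0.8 kcal/mol allowed; the 2-chlorophenyl member stays the lower member, at B3LYP-D3(BJ)/def2-SVP and at B3LYP-D3(BJ)/def2-TZVP.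

How often such an estimate holds was counted on some computed cases of the class; for further cases it may hold less often.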